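On seeing `C/[N+:1]([CH2-:9])=[CH:5]/[C:2](C)=O.C[CH:8]=[CH2:4]>>C[N:1]1[CH2:9][C@@H:8](C)[CH2:4][C@@H:5]1[C:2](C)=O`, the forecaster thought of the two ends of the ylide as unequal. As drawn, from left to right, this step is a 1,3-dipolar cycloaddition of an azomethine ylide to an alkene. Partner A is `[CH2-:9]/[N+:1](C)=[CH:5]\[C:2](C)=O`, which bears N1, C2, C5 and C9, and partner B is `[CH2:4]=[CH:8]C`, which bears C4 and C8. In partner A, the nitrogen N1 stands between the methylene carbon C9 and the carbon C5, and N1 also bears a methyl group. C5 bears the acetyl group through C2. Partner B has a terminal methylene carbon, C4, joined to C8, the carbon that bears the methyl group. C5-C4 and C9-C8 are the two new bonds. The product, `CC(=O)[C@H]1C[C@H](C)CN1C`, holds a five-membered ring.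

The forecaster reasoned that the acetyl group would spread negative charge away from C5. It expected C9, a bare methylene, to carry the bulk of the nucleophilic character. The forecaster judged that partner B was an unactivated alkene. It expected a barrier above that of an electron-poor alkene, and it expected the reactive ylide to keep the step accessible. The forecaster reasoned that the methyl group on C8 would shield that carbon. That methyl group should push the C9-C8 contact further out, and C5-C4 should be the more advanced and shorter contact at the transition state. The forecaster pictured both contacts as lying between van der Waals contact and the product single bonds. It concluded that the transition state would be central.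

The calculation starts from the separate partners and their frontier orbitals. Partner A carries the HOMO of partner A at -5.2 eV at B3LYP-D3(BJ)/def2-SVP and the LUMO of partner A at -1.3 eV at B3LYP-D3(BJ)/def2-SVP. Partner B carries the HOMO of partner B at -7.0 eV at B3LYP-D3(BJ)/def2-SVP and the LUMO of partner B at 0.4 eV at B3LYP-D3(BJ)/def2-SVP. The gap from the HOMO of partner A to the LUMO of partner B at B3LYP-D3(BJ)/def2-SVP, 5.6 eV, and the gap from the HOMO of partner B to the LUMO of partner A at B3LYP-D3(BJ)/def2-SVP, 5.8 eV, are about the same.

Now for the energies: unless the sentence names something else, read every energy as electronic energy at M06-2X/def2-TZVP on geometries from B3LYP-D3(BJ)/def2-SVP in the gas phase and every barrier as measured from the separated molecules. The transition state computed for this step is the endo one; the exo one lies lower in energy. As for the form of the path, the path runs in one stage. Its saddle point has a single imaginary frequency of 375i cm-1. Across the whole step, the calculation has a reaction energy of -53.0 kcal/mol in electronic energy between the separate, relaxed molecules of the two sides at M06-2X/def2-TZVP//B3LYP-D3(BJ)/def2-SVP in the gas phase. For the climb to the saddle point, it finds a barrier that comes to 7.3 kcal/mol in electronic energy above the separated molecules at M06-2X/def2-TZVP//B3LYP-D3(BJ)/def2-SVP in the gas phase. The blind forecast of 17.0 kcal/mol for the barrier in electronic energy above the separated molecules at M06-2X/def2-TZVP//B3LYP-D3(BJ)/def2-SVP in the gas phase proved 9.7 kcal/mol too high.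

The geometry of that saddle point comes next, with C5-C4 measuring 2.50 Å at the transition state. The forecast of 2.20 Å for C5-C4 proved 0.30 Å too short. The other new contact appears in the optimised structure with C9-C8 measuring 2.21 Å. On this bond, the forecast of 2.35 Å for C9-C8 proved 0.14 Å too long, which counts as a hit. The ring at the close of the path carries C5-C4 measuring 1.55 Å at the product end of the path and C9-C8 measuring 1.54 Å.

Lengths give one measure of the saddle point, and bond orders and charges give another: the charges are IAO charges and the bond orders are of Wiberg's kind, in the IAO basis, at B3LYP-D3(BJ)/def2-SVP. Between the partners, partner A has given up 0.06 e of charge at the transition state, and partner B has taken up 0.06 e of charge at the transition state. The computed structure has C5-C4 with a bond order of 0.25 at the transition state and C9-C8 with a bond order of 0.37. Elsewhere among the reacting atoms it has C4-C8 with a bond order of 1.57, C5-C2 with a bond order of 1.16 and C9-N1 with a bond order of 1.33. Measured against the whole change along the path, C5-C4 has made 24% of its change in bond order, and C9-C8 has made 36% of its change in bond order. The forecast that C5-C4 would be the more advanced and shorter contact does not hold: C9-C8 leads on both counts. On average the two forming bonds stand at 30% of their change in bond order. The blind forecast that the transition state would be central does not hold: the saddle point is early.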